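`Fc1cccc(/[CH:4]=[CH:6]/[CH2:8][N:3]=[N+:2]=[N-:1])c1`

On the left, an azide group stands on the methylene carbon C8 and a meta-fluorophenyl ring on C4, the other end of a three-carbon chain: `Fc1cccc(/[CH:4]=[CH:6]/[CH2:8][N:3]=[N+:2]=[N-:1])c1>>Fc1cccc([C@@H:4]([N:1]=[N+:2]=[N-:3])[CH:6]=[CH2:8])c1`. As drawn, from left to right, this step is a [3,3]-sigmatropic shift of an allylic azide (Winstein rearrangement).

The starting molecule, `[N-:1]=[N+:2]=[N:3][CH2:8]/[CH:6]=[CH:4]/c1cccc(F)c1`, has the chain C4, C6, C8. C4 carries the aryl ring and one hydrogen, C6 carries one hydrogen, and C8 carries two. The double bond lies between C4 and C6 and is drawn trans. The azide is joined to C8 through N3, with N2 in the middle and N1 at the free end.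

The product, `[CH2:8]=[CH:6][C@H:4]([N:1]=[N+:2]=[N-:3])c1cccc(F)c1`, is an isomer of it. Here the azide is joined to C4 through N1, and N3 is the free end. The new bond is N1-C4, and N3-C8 is gone. C6-C4 drops to a single bond, and C8-C6 rises to a double bond, which makes C6 and C8 a vinyl group with C8 as its methylene end. C4 now carries four different groups: the aryl ring, a hydrogen, the azide and the vinyl group. It is a stereocentre, drawn as one configuration.

The comparison is of electronic energies in the gas phase; one set of geometries, optimised at B3LYP-D3(BJ)/def2-SVP, serves both levels; reaction energies are differences between the reactant and the product, each at its lowest located minimum. The reaction energy of this step is 3.1 kcal/mol at M06-2X/def2-TZVP, 2.4 kcal/mol at ωB97M-V/def2-TZVP; the shift is -0.7 kcal/mol. Within the class, over 108 counted steps, the median shift is -0.7 kcal/mol, with eight of ten between -1.0 kcal/mol and -0.1 kcal/mol; this step is among those counted and lies inside that span. With a further step of this class in hand, the estimate of the reaction energy at ωB97M-V/def2-TZVP is the value at M06-2X/def2-TZVP less 0.7 kcal/mol; 0.6 kcal/mol is the margin, as far as that span reaches from the median; the margin tells how well the one level can stand in for the other in this class, not how accurate either is. On this step 3.1 kcal/mol less 0.7 kcal/mol gives 2.4 kcal/mol, which is the value computed at ωB97M-V/def2-TZVP to the tenth.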